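Start with what is drawn: `C=C/[CH:7]=[CH:9]\[CH:4]=[CH:8]/[CH2:3]c1ccoc1>>C=C[CH2:7]/[CH:9]=[CH:4]\[CH:8]=[CH:3]\c1ccoc1` for one member and `C=C/[CH:7]=[CH:9]\[CH:4]=[CH:8]/[CH2:3]OC(C)C>>C=C[CH2:7]/[CH:9]=[CH:4]\[CH:8]=[CH:3]\OC(C)C` for the other. Both substrates are the same open chain with three double bonds in a row, a vinyl group on C7 at one end and the methylene carbon C3 at the other. In each, H3-C3 breaks and H3-C7 forms, C3-C8 and C4-C9 rise to double bonds, and C8-C4 and C9-C7 drop to single bonds. The one difference sits on C3, the carbon that gives up H3: a 3-furyl ring in one member, and in the other an isopropoxy group joined through its oxygen.

The forecaster pictured C3 going from tetrahedral toward planar during the shift. The forecaster reasoned that a group able to push electron density into the orbital opening up on C3 would ease the shift. The forecaster expected the oxygen lone pairs on C3 to do this very well. It thought a 3-furyl ring would donate too, but that the ring would have to give up part of its stability to do so. The forecaster concluded that the isopropoxy member would have the lower barrier, and it guessed a definite size for the gap.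

Here the level is ωB97M-V/def2-TZVP//B3LYP-D3(BJ)/def2-SVP in the gas phase, energies are told in electronic energy and a barrier is measured from the reactant at its lowest located minimum, save where something else is named. The blind forecast that the isopropoxy member would have the lower barrier holds: the barrier in electronic energy above the reactant at its lowest located minimum at ωB97M-V/def2-TZVP//B3LYP-D3(BJ)/def2-SVP in the gas phase for the 3-furyl member, 39.6 kcal/mol, is higher than that for the isopropoxy member, 37.3 kcal/mol. On the size of the gap, the blind forecast of 2.5 kcal/mol for the gap by which the isopropoxy member would lie below the other, both barriers taken in electronic energy above the reactant at its lowest located minimum at ωB97M-V/def2-TZVP//B3LYP-D3(BJ)/def2-SVP in the gas phase, came out 0.2 kcal/mol too large, which counts as a hit. The barrier in electronic energy above the reactant at its lowest located minimum at ωB97M-V/def2-TZVP//B3LYP-D3(BJ)/def2-SVP in the gas phase of the isopropoxy member lies 2.3 kcal/mol below that of the 3-furyl member.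

Now to the transition states, starting from the carbon that carries the changed group. Charges are IAO charges and bond orders are Wiberg bond orders in the IAO basis, at B3LYP-D3(BJ)/def2-SVP. The bond to ask about is H3-C3, and then H3-C7. H3-C7 at the transition state of the 3-furyl member, 1.48 Å, is longer than H3-C3, 1.42 Å, and H3-C3 at the transition state of the isopropoxy member, 1.42 Å, is shorter than H3-C7, 1.50 Å. The two members are about the same in the H3-C7 distance, the H3-C3 distance and the charge on C7, all at the transition state. The transition state is central in both members.

Back at the atom that carries the changed group, the charge on C3 at the transition state of the isopropoxy member, 0.01 e, is more positive than that at the transition state of the 3-furyl member, -0.20 e. For the hydrogen on the move, the calculation has H3 with a charge of 0.14 e at the transition state of the 3-furyl member and H3 with a charge of 0.12 e at the transition state of the isopropoxy member.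

At the end of the step, the reaction energy in electronic energy between the reactant and the product, each at its lowest located minimum at ωB97M-V/def2-TZVP//B3LYP-D3(BJ)/def2-SVP in the gas phase for the isopropoxy member, -2.7 kcal/mol, is lower than that for the 3-furyl member, -0.3 kcal/mol. One more look at the barriers, from the method that supplied the geometries: the barrier in electronic energy above the reactant at its lowest located minimum at B3LYP-D3(BJ)/def2-SVP in the gas phase for the isopropoxy member, 34.6 kcal/mol, is lower than that for the 3-furyl member, 36.4 kcal/mol.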